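Let us start with the ring of atoms in which the bonds change, and to find it you read the step as drawn: `Fc1ccc([C:5]([CH:8]=[CH2:9])=[CH2:6])cc1.O=[N+]([O-])[CH:4]=[CH2:7]>>O=[N+]([O-])[C@H:4]1[CH2:9][CH:8]=[C:5](c2ccc(F)cc2)[CH2:6][CH2:7]1`. On the left you have two molecules. One carries a fluorophenyl ring on C5; C5 is double-bonded to C6 and joined to C8, and C8 is double-bonded to C9. The other carries a nitro group on C4, and C4 is double-bonded to C7. Which atoms meet? On the right C9 is joined to C4 and C6 is joined to C7, so two bonds form, C9-C4 and C6-C7. C8-C5 rises to a double bond. C9-C8 drops to a single bond, C5-C6 drops to a single bond, and C4-C7 drops to a single bond. At the saddle point the reacting atoms C9, C8, C5, C6, C7 and C4 form a ring of six, and its shape is exo. That saddle point and the minima on both sides were optimised at B3LYP-D3(BJ)/def2-SVP in gas phase.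

The step drawn here, read from left to right, is a Diels-Alder reaction.

Two questions are open now. How high is the barrier at each level, on these same structures? And what reaction energy does each level give? Before any number, one convention: unless the sentence names something else, read every energy as electronic energy at B3LYP-D3(BJ)/def2-SVP in the gas phase and every barrier as measured from the separated molecules.

Take the geometry's own level, and the calculation gives a 5.9 kcal/mol barrier at B3LYP-D3(BJ)/def2-SVP in the gas phase, in electronic energy, above the separated molecules. Every other level is a single point on the structures you have just met. The first of them brings a 13.4 kcal/mol barrier at B3LYP/6-31G(d)//B3LYP-D3(BJ)/def2-SVP in the gas phase, in electronic energy, above the separated molecules. Keep that functional, take the other basis set, and you have a 14.0 kcal/mol barrier at B3LYP/def2-SVP//B3LYP-D3(BJ)/def2-SVP in the gas phase, in electronic energy, above the separated molecules. What does the next functional give? Its single point comes to a 12.3 kcal/mol barrier at M06-2X/def2-TZVP//B3LYP-D3(BJ)/def2-SVP in the gas phase, in electronic energy, above the separated molecules. The remaining level stands at a 10.9 kcal/mol barrier at ωB97X-D/def2-SVP//B3LYP-D3(BJ)/def2-SVP in the gas phase, in electronic energy, above the separated molecules.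

Now the two ends of the step, the separate molecules and the product. The geometry's own level has a -52.6 kcal/mol reaction energy at B3LYP-D3(BJ)/def2-SVP in the gas phase, in electronic energy, between the separate, relaxed molecules of the two sides. The single points follow in the same order, opening with a -45.8 kcal/mol reaction energy at B3LYP/6-31G(d)//B3LYP-D3(BJ)/def2-SVP in the gas phase, in electronic energy, between the separate, relaxed molecules of the two sides. After it stands a -46.2 kcal/mol reaction energy at B3LYP/def2-SVP//B3LYP-D3(BJ)/def2-SVP in the gas phase, in electronic energy, between the separate, relaxed molecules of the two sides. Then you meet a -50.7 kcal/mol reaction energy at M06-2X/def2-TZVP//B3LYP-D3(BJ)/def2-SVP in the gas phase, in electronic energy, between the separate, relaxed molecules of the two sides. The series closes with a -59.7 kcal/mol reaction energy at ωB97X-D/def2-SVP//B3LYP-D3(BJ)/def2-SVP in the gas phase, in electronic energy, between the separate, relaxed molecules of the two sides.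

How far apart, then, are the barriers? Set each level against the geometry's own, in the same order. In electronic energy in the gas phase, the change from B3LYP-D3(BJ)/def2-SVP to B3LYP/6-31G(d)//B3LYP-D3(BJ)/def2-SVP raises the barrier, counted from the separated molecules, by 7.5 kcal/mol. The dispersion term has a number of its own: at B3LYP-D3(BJ)/def2-SVP, in electronic energy, the D3(BJ) dispersion term lowers the barrier, counted from the separated molecules, by 8.1 kcal/mol. Turning to the next functional, in electronic energy in the gas phase, the change from B3LYP-D3(BJ)/def2-SVP to M06-2X/def2-TZVP//B3LYP-D3(BJ)/def2-SVP raises the barrier, counted from the separated molecules, by 6.4 kcal/mol. And for the remaining level, in electronic energy in the gas phase, the change from B3LYP-D3(BJ)/def2-SVP to ωB97X-D/def2-SVP//B3LYP-D3(BJ)/def2-SVP raises the barrier, counted from the separated molecules, by 5.0 kcal/mol.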